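What exactly is drawn? The step is `COC(=O)[C:3]([CH2:6][CH2:4][C:7](OC)=[CH2:5])=[CH2:9]>>COC(=O)[C:3](=[CH2:6])[CH2:9][CH2:5][C:7](OC)=[CH2:4]`. The ester group sits on C3, which is doubly bonded to C9. The methoxy group sits on C7, which is doubly bonded to C5. C6 and C4 are the two methylene carbons of the chain between C3 and C7. Reading across the arrow, C5-C9 forms and C4-C6 breaks, C7-C4 and C6-C3 each rise to a double bond, and C5-C7 and C3-C9 each drop to a single bond. At the saddle point the reacting atoms form a ring of six atoms, in a boat shape.

As drawn, from left to right, this step is a Cope rearrangement. The molecules on the two sides of this step are the same, though atoms have changed places: the step is degenerate.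

What should such a ring cost? The forecaster reasoned that C3 and C7 would take on partial radical or zwitterionic character. It reasoned that the ester group on C3 would stabilise developing electron density. It argued that the methoxy group on C7 would stabilise developing electron deficiency. The forecaster expected this pairing to lower the barrier noticeably against an unsubstituted diene. The forecaster judged that the boat path would pay a penalty from eclipsing. The forecaster reasoned that both sides would share the same lowest minimum, and it expected a thermoneutral step.

Before any number, which barrier is meant? The setting, unless another is named: electronic energy, ωB97M-V/def2-TZVP//B3LYP-D3(BJ)/def2-SVP, the gas phase, with a barrier measured from the reactant at its lowest located minimum. The calculation gives a barrier of 37.5 kcal/mol in electronic energy above the reactant at its lowest located minimum at ωB97M-V/def2-TZVP//B3LYP-D3(BJ)/def2-SVP in the gas phase. The blind forecast of 35.0 kcal/mol for the barrier in electronic energy above the reactant at its lowest located minimum at ωB97M-V/def2-TZVP//B3LYP-D3(BJ)/def2-SVP in the gas phase was 2.5 kcal/mol too low.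

Does that figure survive a change in the kind of energy? With zero-point energy it becomes a barrier of 37.2 kcal/mol in electronic energy with zero-point energy above the reactant at its lowest located minimum at ωB97M-V/def2-TZVP//B3LYP-D3(BJ)/def2-SVP in the gas phase. At B3LYP-D3(BJ)/def2-SVP in the gas phase, electronic energy with zero-point energy in place of electronic energy moves the barrier, counted from the reactant at its lowest located minimum, by 0.3 kcal/mol: the two values count as about the same. Enthalpy brings a barrier of 36.4 kcal/mol in enthalpy above the reactant at its lowest located minimum at ωB97M-V/def2-TZVP//B3LYP-D3(BJ)/def2-SVP in the gas phase.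

The next quantity is the one that enters a rate constant for the step. The harmonic treatment yields a barrier of 39.4 kcal/mol in free energy (harmonic, 1 atm) above the reactant at its lowest located minimum at ωB97M-V/def2-TZVP//B3LYP-D3(BJ)/def2-SVP in the gas phase. At B3LYP-D3(BJ)/def2-SVP in the gas phase, free energy (harmonic, 1 atm) in place of electronic energy raises the barrier, counted from the reactant at its lowest located minimum, by 1.9 kcal/mol. What do the low modes do? Their treatment yields a barrier of 38.5 kcal/mol in free energy (low modes after Grimme, 1 atm) above the reactant at its lowest located minimum at ωB97M-V/def2-TZVP//B3LYP-D3(BJ)/def2-SVP in the gas phase. At B3LYP-D3(BJ)/def2-SVP in the gas phase, free energy (low modes after Grimme, 1 atm) in place of electronic energy moves the barrier, counted from the reactant at its lowest located minimum, by 1.0 kcal/mol: the two values count as about the same. And the standard state? The two counterparts are a barrier of 39.4 kcal/mol in free energy (harmonic, 1 M) above the reactant at its lowest located minimum at ωB97M-V/def2-TZVP//B3LYP-D3(BJ)/def2-SVP in the gas phase and a barrier of 38.5 kcal/mol in free energy (low modes after Grimme, 1 M) above the reactant at its lowest located minimum at ωB97M-V/def2-TZVP//B3LYP-D3(BJ)/def2-SVP in the gas phase.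

What remains to be asked is how much hangs on the method. With the saddle point and the minima on both sides kept as optimised at B3LYP-D3(BJ)/def2-SVP, the barrier in electronic energy above the reactant at its lowest located minimum in the gas phase comes to 31.2 kcal/mol at B3LYP-D3(BJ)/def2-SVP, 34.9 kcal/mol at B3LYP/6-31G(d), 34.1 kcal/mol at M06-2X/6-31G(d), 36.5 kcal/mol at M06-2X/def2-TZVP and 37.5 kcal/mol at ωB97M-V/def2-TZVP. How far does each stand from the level of the geometry? With B3LYP-D3(BJ)/def2-SVP as the reference, B3LYP/6-31G(d)//B3LYP-D3(BJ)/def2-SVP gives a barrier, counted from the reactant at its lowest located minimum, that is 3.7 kcal/mol higher, in electronic energy in the gas phase. A second comparison keeps that reference: with B3LYP-D3(BJ)/def2-SVP as the reference, M06-2X/6-31G(d)//B3LYP-D3(BJ)/def2-SVP gives a barrier, counted from the reactant at its lowest located minimum, that is 2.9 kcal/mol higher, in electronic energy in the gas phase. A third keeps it too: with B3LYP-D3(BJ)/def2-SVP as the reference, M06-2X/def2-TZVP//B3LYP-D3(BJ)/def2-SVP gives a barrier, counted from the reactant at its lowest located minimum, that is 5.3 kcal/mol higher, in electronic energy in the gas phase.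

Where, finally, does the step lead? The path shows a -6.6 kcal/mol reaction energy in electronic energy between the minima at the two ends of the path at ωB97M-V/def2-TZVP//B3LYP-D3(BJ)/def2-SVP in the gas phase. Its geometry level shows a -6.8 kcal/mol reaction energy in electronic energy between the minima at the two ends of the path at B3LYP-D3(BJ)/def2-SVP in the gas phase. The step has a -0.6 kcal/mol reaction energy in electronic energy between the reactant and the product, each at its lowest located minimum at ωB97M-V/def2-TZVP//B3LYP-D3(BJ)/def2-SVP in the gas phase. The blind forecast of 0.0 kcal/mol for the reaction energy in electronic energy between the reactant and the product, each at its lowest located minimum at ωB97M-V/def2-TZVP//B3LYP-D3(BJ)/def2-SVP in the gas phase was 0.6 kcal/mol too high, which counts as a hit.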